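A: The problem as set. Take the rearrangement `[H]/N=[C:7]1\[NH:2][C:1]12CC(=C)C[CH2:9]2>>[H]/N=[C:7]1/[CH2:9]CC(=C)C/[C:1]1=[N:2]\[H]`. How high is the barrier above the reactant, and what are the distances C9-C7, C9-C1 and C7-N2 at the transition state?

The RGD1 data set reports no path followed from this saddle point at a DFT level; it assigned the saddle point to this reaction with a trained classifier. The saddle point and the energies are the set's: electronic energies at B3LYP-D3/TZVP in the gas phase, each side as the set optimised it. Ours, at B3LYP-D3(BJ)/def2-SVP on the set's geometries, are the bond orders (Wiberg, IAO basis) and the IAO charges.

B: Which bonds change?

A: In the reactant C1 is a spiro carbon shared by a three-membered ring, made of C1, N2 and C7, and a five-membered carbon ring that holds C9. In the product C9 is bonded to C7 within a six-membered ring. C9-C7 forms, C9-C1 breaks and C7-N2 breaks. C1-N2 rises to a double bond. The four reacting atoms make a four-membered ring at the saddle point.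

B: What would one say from the structures alone?

A: The forecaster reasoned that C9 is a plain methylene with nothing to help it migrate. It reasoned that C7 must give up N2 while it takes on C9. Against this cost the forecaster weighed the opening of the small ring, and it expected that gain to keep the climb in check. For the geometry it pictured C9 bridging C1 and C7, so C9-C7 should be long. N2 was thought to be largely detached from C7, so that bond should be stretched.

B: And the geometry?

A: The calculation gives C9-C7 at 2.21 Å and C9-C1 at 1.89 Å and C7-N2 at 2.36 Å at the transition state. On the forming bond: the forecast of 2.15 Å for C9-C7 is 0.06 Å shorter than the calculated value and counts as a hit. On the bond to nitrogen: the forecast of 2.05 Å for C7-N2 is 0.31 Å shorter than the calculated value.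

B: How far has each bond come in bond order?

A: At the saddle point C7-N2 stands at 83% of its change in bond order, and C9-C7 stands at 31% of its change in bond order. Between them, C9-C1 stands at 52% of its change in bond order.

B: Then the energy.

A: The calculation gives a barrier above the reactant that comes to 60.1 kcal/mol. On that height: the blind forecast of 38.0 kcal/mol for the barrier lies 22.1 kcal/mol under the calculated value.

B: And the two sides against each other?

A: The calculation gives a reaction energy of -26.8 kcal/mol. The way back has a reverse barrier of 86.9 kcal/mol above the product.

Answer: a barrier of 60.1 kcal/mol above the reactant at B3LYP-D3/TZVP; C9-C7 at 2.21 Å and C9-C1 at 1.89 Å and C7-N2 at 2.36 Å at the transition state.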